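Which groups sit on and next to the reacting atoms? You can read them off the structures as drawn: `[OH+]=C([CH:5]=[CH2:3])/[C:1](C(F)(F)F)=[CH:7]/F>>OC1=[C:1](C(F)(F)F)[C@@H:7](F)[CH2:3][CH+:5]1`. As drawn, from left to right, this step is a Nazarov cyclisation.

Start with the reactant, a ketone protonated on its oxygen. In the middle of the chain stands a carbon with no label, double-bonded to an oxygen that carries one hydrogen and the formal positive charge. That carbon has two arms. One arm is a vinyl group: C5, with one hydrogen, is joined by a double bond to C3, a methylene end. The other arm begins at C1, which bears the trifluoromethyl group and is double-bonded to C7. And C7? It bears one hydrogen and one fluorine. So C3 and C7 are the two ends of the chain, with the oxygen-bearing carbon in the middle between C5 and C1.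

Which bonds have to change? One bond forms: C3-C7, joining the two chain ends. C3-C5 drops to a single bond, and C1-C7 drops to a single bond.

What is new in the product? A ring of five carbon atoms, closed by that new bond. The carbon in the middle of the old chain now bears a hydroxyl group and holds a double bond to C1, which keeps its trifluoromethyl group. C7 is now a stereocentre with its fluorine and its hydrogen, and C5, with one hydrogen, carries the formal positive charge.

Gas phase, electronic energies, barriers from the reactant at its lowest located minimum; the geometries come from B3LYP-D3(BJ)/def2-SVP. The barrier of this step: 21.1 kcal/mol at B3LYP/def2-SVP; 20.4 kcal/mol at B3LYP-D3(BJ)/def2-SVP; the move, -0.7 kcal/mol. Of its class 130 steps are computed alike: for them that move has a median of -1.5 kcal/mol, and eight of ten lie between -2.3 kcal/mol and -0.6 kcal/mol: this step lies inside that span. What to allow for on a next step of this class computed alike: 0.9 kcal/mol around the barrier at B3LYP/def2-SVP with the class's median added, as in eight of ten or more of these steps. For this step the sum is 19.6 kcal/mol and the barrier at B3LYP-D3(BJ)/def2-SVP 20.4 kcal/mol: 0.8 kcal/mol apart, within the allowance; taken as it is, the barrier at B3LYP/def2-SVP misses that at B3LYP-D3(BJ)/def2-SVP by 0.7 kcal/mol; this step is one of the 130 steps counted.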